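`CO[c:8]1[cH:9][cH:6]c(=O)o[cH:2]1.c1csc([C:5]#[CH:4])c1>>CO[C:8]1=[CH:9][C@H:6]2C(=O)O[C@@H:2]1[CH:4]=[C:5]2c1cccs1`

`CO[c:8]1[cH:9][cH:6]c(=O)o[cH:2]1.C[C:5]#[CH:4]>>CO[C:8]1=[CH:9][C@@H:6]2C(=O)O[C@H:2]1[CH:4]=[C:5]2C`

Read from left to right, both reactions drawn here are of one class: each is a Diels-Alder reaction of a 2-pyrone with an alkyne.

The single change between the two structures is the group on C5 of the alkyne: the 2-thienyl member has a 2-thienyl group there, a five-membered sulfur ring joined through the carbon next to sulfur, and the methyl member has a methyl group. The other alkyne carbon, C4, carries a hydrogen in both members. The second partner is the same molecule in both: a six-membered pyrone ring made up of C2, C8, C9, C6, the carbonyl carbon and the ring oxygen, with a methoxy group on C8. C2 stands next to the ring oxygen, and C6 next to the carbonyl carbon. Two new bonds form, C6-C5 and C2-C4, and no bond is drawn as breaking. The changed group sits directly on a reacting atom: C5 is the alkyne end that bonds to C6. In the pyrone ring, C6-C9 and C8-C2 drop to single bonds and C9-C8 rises to a double bond. C5-C4, a triple bond in the alkyne, is a double bond in the product. Each product is a bridged bicyclic lactone with C6 and C2 as bridgeheads. Three two-atom bridges join them: the carbonyl carbon with the ring oxygen, C9-C8 with the methoxy group, and C5-C4 with the 2-thienyl or methyl group.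

One set of geometries, from the gas phase, serves both media; for either member a barrier is the height above the separated molecules; gaps of 1.0 kcal/mol or less are left uncalled; all barriers here are electronic energies from one level, B3LYP-D3(BJ)/def2-SVP. In the gas phase the barrier is 14.0 kcal/mol for the 2-thienyl member and 17.9 kcal/mol for the methyl member; between the two lies a gap of 3.9 kcal/mol, the 2-thienyl member being the lower. In a conductor-like polarizable continuum model of toluene one finds a barrier of 14.3 kcal/mol for the 2-thienyl member and of 18.5 kcal/mol for the methyl member: the two lie 4.2 kcal/mol apart, and the 2-thienyl member has the lower barrier. The 2-thienyl member's barrier moves by +0.3 kcal/mol from the gas phase to the conductor-like model of toluene, the methyl member's by +0.6 kcal/mol; with its sign, as the methyl member's barrier less the 2-thienyl member's, the gap reads +3.9 kcal/mol and then +4.2 kcal/mol: a move of 0.3 kcal/mol. Among 533 counted pairs that 315 reactions of the class form, the median size of a barrier's move is 0.7 kcal/mol, that of a gap's move 0.2 kcal/mol; 0.5 kcal/mol or less is the move of eight gaps in ten; where the gap is called in the gas phase, in 344 pairs, the order holds in the conductor-like model of toluene in 320, turns in none and is too close to call in 24; the count takes in this pair too. When a further pair of the class is taken up, the gap in the conductor-like model of toluene is usually found within 0.5 kcal/mol of the gap in the gas phase; against a gap's 0.2 kcal/mol, a barrier's own median move is 0.7 kcal/mol: twice as much or more; none of these numbers says how accurate the continuum model is. With 0.3 kcal/mol, the move of this pair's gap lies within the allowance of 0.5 kcal/mol; the order of the two holds, with the 2-thienyl member the lower in the gas phase as in the conductor-like model of toluene.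

How often such an estimate holds was counted on some computed cases of the class; for further cases it may hold less often.

On the same geometries the more reliable ωB97M-V/def2-TZVP gives gas-phase barriers of 24.0 kcal/mol for the 2-thienyl member and 22.6 kcal/mol for the methyl member. By those values the methyl member has the lower barrier, the reverse of the order found above. In toluene, by the same solvent shifts as above, they become 24.3 kcal/mol for the 2-thienyl member and 23.2 kcal/mol for the methyl member, so there the methyl member has the lower barrier, the reverse of the order found above.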